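`C=C/[CH:5]=[CH:4]\[CH:8]=[CH:9]/[CH2:1]c1ccco1>>C=C[CH2:5]/[CH:4]=[CH:8]\[CH:9]=[CH:1]\c1ccco1`

`C=C/[CH:5]=[CH:4]\[CH:8]=[CH:9]/[CH2:1]C(F)(F)F>>C=C[CH2:5]/[CH:4]=[CH:8]\[CH:9]=[CH:1]\C(F)(F)F`

Taken from left to right as drawn, the one reaction is a [1,5]-sigmatropic hydrogen shift and so is the other.

The 2-furyl member and the trifluoromethyl member share one open chain of seven carbon atoms, and each label names the same atom in both. On the left-hand side of each, a vinyl group is attached to C5, C5 is double-bonded to C4, C4 is singly bonded to C8, C8 is double-bonded to C9, and C9 is singly bonded to C1, a methylene carbon that carries H1. On the right-hand side of each stands an isomer in which the former H1 is attached to C5 and C1 is a chain carbon with one remaining hydrogen. The H1-C5 bond forms and the H1-C1 bond breaks. C1-C9 rises to a double bond, C8-C4 rises to a double bond, C9-C8 drops to a single bond and C4-C5 drops to a single bond. The one group that is changed stands on C1: a furan ring joined through the ring carbon next to its oxygen in the 2-furyl member, and a carbon bearing three fluorine atoms in the trifluoromethyl member. C1 is an atom whose bonds change, and the group is bonded directly to it on both sides.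

A difference of 1.0 kcal/mol or less is too close to call; above that, the lower reaction energy is the more negative or less positive one; the reaction energies compared are electronic ones, from the single level B3LYP-D3(BJ)/def2-SVP; for both members the reaction energy is taken between the reactant and the product, each at its lowest located minimum, right-hand side less left-hand side; in the solvent model no structure is relaxed again: reactants and products stand as optimised in the gas phase. The reaction energies in the gas phase are -1.7 kcal/mol (the 2-furyl member) and 7.8 kcal/mol (the trifluoromethyl member); the 2-furyl member's reaction energy is the lower of the two, by 9.5 kcal/mol. In a conductor-like polarizable continuum model of toluene the reaction energy of the 2-furyl member is -1.6 kcal/mol and that of the trifluoromethyl member 8.0 kcal/mol; the two differ by 9.6 kcal/mol, with the 2-furyl member the lower. Subtracting the 2-furyl member's reaction energy from the trifluoromethyl member's gives the energy of a formal exchange: the trifluoromethyl member's reaction forwards, the 2-furyl member's backwards. The shifts from the gas phase to the conductor-like model of toluene are +0.1 kcal/mol (the 2-furyl member) and +0.2 kcal/mol (the trifluoromethyl member); the difference reads +9.5 kcal/mol in the gas phase and +9.6 kcal/mol in the conductor-like model of toluene and so changes by 0.1 kcal/mol. For 146 pairs from 105 reactions of the class, a pair's difference changes by a median of 0.2 kcal/mol, against 0.2 kcal/mol for a reaction energy alone, both as sizes; in eight pairs out of ten the change is 0.4 kcal/mol or less; of 81 pairs with a lower member in the gas phase, that member is still the lower in the conductor-like model of toluene in 71, the other one in none, and the call is too close in 10; this pair is part of that count. Given a further pair from this class, the difference in the gas phase is kept as the estimate in the conductor-like model of toluene, with 0.4 kcal/mol either way covering eight cases out of ten; in 71 of the 81 ranked pairs the lower member stays the same; here the difference is no steadier than a single reaction energy, whose median shift is 0.2 kcal/mol against 0.2 kcal/mol; the 0.4 kcal/mol reflects how the differences scatter, not how accurate the continuum model is. In this pair the difference changes by 0.1 kcal/mol, within the rule's 0.4 kcal/mol; and the 2-furyl member keeps the lower reaction energy from the gas phase to the conductor-like model of toluene.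

How often such an estimate holds was counted on some computed cases of the class; for further cases it may hold less often.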